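For the step `C/[C:3](=[CH:9]/[C:6](C(F)(F)F)=[O:5])[O:7][Si:1](C)(C)C>>C[C:3](/[CH:9]=[C:6](/C(F)(F)F)[O:5][Si:1](C)(C)C)=[O:7]`, which bonds change between which atoms, and what does its computed barrier say of a further step of its class? O5-Si1 has to form and O7-Si1 has to break. The step drawn here, read from left to right, is a 1,5-shift of a silyl group between the two oxygens of a silyl enol ether of a 1,3-dicarbonyl compound. The reactant carries the trimethylsilyl group on O7. O7 stands on C3, which also bears a methyl group and a double bond to C9. C9 bears one hydrogen and a single bond to C6. C6 is a carbonyl carbon: it bears a double bond to O5 and the trifluoromethyl group. Si1, with its three methyl groups, passes from O7 to O5. C3-O7 rises to a double bond and C6-C9 rises to a double bond, while O5-C6 drops to a single bond and C9-C3 drops to a single bond. In the product, C3 is a ketone carbon bearing the methyl group, and C6 is an enol carbon bearing O5 and the trifluoromethyl group. A barrier is counted from the reactant at its lowest located minimum; one level serves throughout, B3LYP-D3(BJ)/def2-SVP, and the energies are electronic; no structure was relaxed in a solvent model: each such model acts on the gas-phase geometries as they are. For this step the calculation gives a barrier of 12.0 kcal/mol in a conductor-like polarizable continuum model of acetonitrile and of 11.7 kcal/mol in the SMD (solvation model based on density) continuum model of acetonitrile; that makes a shift of -0.3 kcal/mol. Among the steps counted for the class, 171 in all, the median of the shifts is -0.2 kcal/mol, and -0.3 kcal/mol to -0.2 kcal/mol is the span of eight in ten; this step, itself counted, lies at the lower edge of that span. Where a further step of this class comes in, the class's rule gives that step's barrier in the SMD model of acetonitrile as the one in the conductor-like model of acetonitrile less 0.2 kcal/mol, the margin being 0.1 kcal/mol, the farthest that the span runs from its median; the margin is on the shift alone, not on how true either model is. Worked through for this step, 12.0 kcal/mol less 0.2 kcal/mol equals 11.8 kcal/mol, while the SMD model of acetonitrile gives 11.7 kcal/mol; the gap, 0.1 kcal/mol, lies inside the margin; had nothing been taken off, 0.3 kcal/mol would lie between the two.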